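I start from the drawing: `COC(=O)O[C:5]1=[CH:2][CH:1]=[CH:4][C@H:9]1[SiH3:8]>>COC(=O)O[C@:5]1([SiH3:8])[CH:2]=[CH:1][CH:4]=[CH:9]1`.

As drawn, from left to right, this step is a [1,5]-sigmatropic shift of a silyl group around a cyclopentadiene ring.

The forecaster reasoned that no bond would break entirely before the new one was made. It pictured silicon bridging C9 and C5 at once. The forecaster argued that the long, polarizable carbon-silicon bond and the empty orbitals on silicon would make that bridge easy to hold.

I read the ring next. It has five atoms: C5, C2, C1, C4 and C9. C9 is the saturated carbon and carries the silyl group. C5 carries the carbonate oxygen. C5-C2 is drawn double, and so is C1-C4. On the right side C5 carries both oxygen and silicon, and the double bonds stand at C2-C1 and C9-C4.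

That drawing fed the rest of the forecast. The forecaster reasoned that the oxygen lone pairs would feed the diene in the reactant. It expected that conjugation to be lost once C5 became a quaternary center. The forecaster concluded that the product would lie above the reactant. That should pull the transition state toward the product side. The forecaster expected the contact to C5 to be a little shorter than the contact to C9. It expected both contacts to be long and partial. The forecaster reasoned that an electron-poor C5 would take silicon less willingly, which should add to the barrier of a plain silyl shift. The forecaster concluded that the transition state would be late.

Now the calculation, one question at a time. I take the height, then the lengths, then the position of the saddle point.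

How high is the climb? What follows is electronic energy at B3LYP-D3(BJ)/def2-TZVP on geometries from B3LYP-D3(BJ)/def2-SVP in the gas phase wherever nothing else is named, with each barrier counted from the reactant at its lowest located minimum. The calculation gives a barrier in electronic energy above the reactant at its lowest located minimum at B3LYP-D3(BJ)/def2-TZVP//B3LYP-D3(BJ)/def2-SVP in the gas phase that comes to 16.7 kcal/mol. The blind forecast of 17.0 kcal/mol for the barrier in electronic energy above the reactant at its lowest located minimum at B3LYP-D3(BJ)/def2-TZVP//B3LYP-D3(BJ)/def2-SVP in the gas phase came out 0.3 kcal/mol too high, which counts as a hit. The step also carries a 7.7 kcal/mol reaction energy in electronic energy between the separate, relaxed molecules of the two sides at B3LYP-D3(BJ)/def2-TZVP//B3LYP-D3(BJ)/def2-SVP in the gas phase.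

Next comes the geometry. I keep the two silicon contacts apart and take the new bond now. The product has an Si8-C5 distance of 1.97 Å at the product end of the path. The optimised saddle point has an Si8-C5 distance of 2.18 Å at the transition state. The forecast of 2.33 Å for Si8-C5 came out 0.15 Å too long, which counts as a hit.

Now the bond that is lost. The path opens with an Si8-C9 distance of 1.92 Å at the reactant end of the path. The saddle point then shows an Si8-C9 distance of 2.22 Å at the transition state. The forecast of 2.40 Å for Si8-C9 came out 0.18 Å too long. Setting the two contacts side by side, Si8-C5 at the transition state, 2.18 Å, is shorter than Si8-C9, 2.22 Å.

Lengths are one view. Bond orders are the next. By bond order is meant the Wiberg bond order in the IAO basis, by charge the IAO charge, at B3LYP-D3(BJ)/def2-SVP. The two silicon contacts stand at an Si8-C5 bond order of 0.42 at the transition state and an Si8-C9 bond order of 0.38.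

What about the four ring bonds? The same structure has a C9-C4 bond order of 1.38 and a C2-C1 bond order of 1.48. Beside them stand a C5-C2 bond order of 1.28 and a C1-C4 bond order of 1.41.

I want the whole course of the change next. In the calculation, along the path the bonds change in one stage.

Where on the path does the saddle point stand? I weigh the two silicon bonds one at a time. Si8-C5 has covered 53% of the way to its product bond order at the transition state. Si8-C9 has covered 57% of the way to its product bond order. The two forming and breaking bonds have made 55% of their change in bond order on average. Now its position: the blind forecast that the transition state would be late does not hold: the transition state is central.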